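Notes on this pair of paths. Both start from the same two molecules, `C=C[C:9](C(=O)OC)=[N+:1]=[N-:6]` and `FC(F)(F)[C:8]#[CH:7]`, and both end in a five-membered ring built from C9, N1, N6, C7 and C8. In the first molecule C9 carries the vinyl group and the ester group, and N1 is bonded to C9 and to the terminal N6. In the second molecule C8 carries the trifluoromethyl group and C7 carries a hydrogen. Each path makes two new bonds in the same step, one to C9 and one to N6. In both, C9-N1 drops to a single bond, and C7-C8 is triple in the starting structure and double in the ring.

The fork is a matter of which carbon of the triple bond goes where. On the substituted carbon at nitrogen path, C9-C7 forms and N6-C8 forms, giving `C=C[C@:9]1(C(=O)OC)[CH:7]=[C:8](C(F)(F)F)[N:6]=[N:1]1`: the trifluoromethyl carbon is bonded to N6, and C7 with its hydrogen is bonded to C9. On the substituted carbon at carbon path, C9-C8 forms and N6-C7 forms, giving `C=C[C@@:9]1(C(=O)OC)[N:1]=[N:6][CH:7]=[C:8]1C(F)(F)F`: the trifluoromethyl carbon is bonded to C9, and C7 with its hydrogen is bonded to N6.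

Terms for later: by bond order is meant the Wiberg bond order in the IAO basis, by charge the IAO charge, at B3LYP-D3(BJ)/def2-SVP.

Three things are open. How far have the new bonds come at each transition state? What barrier does each path have? And where do the two transition states differ?

At the transition state the reacting atoms form a ring of five atoms on either path, and the ester carbonyl group is s-trans to the C9-N1 bond on both. Take the path with C8 on N6. The optimised structure has lengths of 2.22 Å for C9-C7 and 2.20 Å for N6-C8 at the transition state of the substituted carbon at nitrogen path. Now the path with C8 on C9, where the calculation has lengths of 2.29 Å for C9-C8 and 2.15 Å for N6-C7 at the transition state of the substituted carbon at carbon path. How do the two forming bonds of this second structure compare in progress? At the transition state of the substituted carbon at carbon path, N6-C7 and C9-C8 are about equally far along. And where do these saddle points stand on the road from the separate molecules to the ring? The transition state is early in both paths.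

Next, the heights of the two saddle points. What follows is electronic energy at ωB97M-V/def2-TZVP on geometries from B3LYP-D3(BJ)/def2-SVP in the gas phase wherever nothing else is named, with each barrier counted from the separated molecules. Setting the two paths side by side, going from the substituted carbon at nitrogen path to the substituted carbon at carbon path raises the barrier in electronic energy above the separated molecules at ωB97M-V/def2-TZVP//B3LYP-D3(BJ)/def2-SVP in the gas phase by 1.1 kcal/mol, from 15.7 kcal/mol to 16.8 kcal/mol. The substituted carbon at nitrogen path is favoured over the substituted carbon at carbon path, of the paths computed. This verdict is the one at ωB97M-V/def2-TZVP, and the levels tried split on it.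

Now, what separates the two saddle points? The carbons of the triple bond are the atoms that swap partners, and the other molecule offers the same two atoms on both paths. Start with those two atoms: the two paths are about the same in the charge on C9 and the charge on N6, all at the transition state. Over on the carbons of the triple bond, the calculation has a charge of -0.17 e on C7 at the transition state of the substituted carbon at nitrogen path and a charge of -0.12 e on C8. The counterpart structure carries a charge of -0.17 e on C7 at the transition state of the substituted carbon at carbon path and a charge of -0.13 e on C8.

And the two rings themselves, `C=C[C@]1(C(=O)OC)C=C(C(F)(F)F)N=N1` and `C=C[C@@]1(C(=O)OC)N=NC=C1C(F)(F)F`? The reaction energy in electronic energy between the separate, relaxed molecules of the two sides at ωB97M-V/def2-TZVP//B3LYP-D3(BJ)/def2-SVP in the gas phase on the substituted carbon at nitrogen path, -46.3 kcal/mol, and that on the substituted carbon at carbon path, -46.5 kcal/mol, are about the same.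

For a view of how the gap hangs on the level, the barrier in electronic energy above the separated molecules at B3LYP-D3(BJ)/def2-SVP in the gas phase on the substituted carbon at nitrogen path, 12.4 kcal/mol, and that on the substituted carbon at carbon path, 11.7 kcal/mol, are about the same.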